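`O=C[C:5]1=[C:8](c2ccccc2)[CH2:9][N:7]=[N:6][CH2:2]1`

Start with what sits on the ring, because the whole case is there to be read. C5 carries a formyl group and C8 carries a phenyl group, and these two substituted carbons are joined by the ring's carbon-carbon double bond. Next to C5 stands the methylene carbon C2, and next to C8 stands the methylene carbon C9. C2 is bonded to N6, C9 is bonded to N7, and N6 and N7 are joined by a double bond. The reactant is thus a six-membered ring, and you can walk round it with your finger. Now look at the step as drawn: `O=C[C:5]1=[C:8](c2ccccc2)[CH2:9][N:7]=[N:6][CH2:2]1>>O=C[C:5]([C:8](c1ccccc1)=[CH2:9])=[CH2:2].[N:7]#[N:6]`

The step drawn here, read from left to right, is a retro-Diels-Alder loss of dinitrogen from a 3,6-dihydropyridazine to a diene.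

What must change to get from the left side to the right side? C9-N7 breaks, and so does C2-N6. C9-C8 rises to a double bond, and C5-C2 rises to a double bond. C8-C5 drops to a single bond. N6-N7 rises to a triple bond, so the two nitrogen atoms leave as the nitrogen molecule. The formyl group stays on C5 and the phenyl group stays on C8, and C2 and C9 become the two methylene ends of the diene.

What would you expect from these structures alone? Let us hear a forecaster who saw no numbers. The forecaster reasoned that the loss of nitrogen should be strongly exothermic because of the great stability of the nitrogen molecule. It reasoned that this should hold the barrier down. The formyl and phenyl groups were thought to lower it somewhat further by conjugating with the growing diene. The forecaster also guessed a figure for the barrier in electronic energy. The forecaster argued that an exothermic extrusion should reach its saddle early, with the carbon-nitrogen bonds only moderately stretched. The forecaster thought that the unequal groups should make the cleavage somewhat uneven. C9-N7 was expected to stretch ahead of C2-N6 because the phenyl-bearing carbon should better stabilise the developing allylic character, a premise that is probably mistaken, since breaking C9-N7 makes C8 the middle carbon of the allyl unit, where a phenyl group helps little. Both bonds would still break within a single transition state and a single stage.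

Now walk along the path yourself. Unless something else is named, an energy here is an electronic energy at B3LYP-D3(BJ)/def2-SVP in the gas phase, and a barrier is counted from the minimum at the reactant end of the path. By bond order is meant the Wiberg bond order in the IAO basis, by charge the IAO charge. Keep your eye on the two carbon-nitrogen bonds, and ask for their length and bond order at each stop. Here is your first stop: 1% into the stretch of the path in which the bonds change, the electronic energy at B3LYP-D3(BJ)/def2-SVP in the gas phase stands at 2.8 kcal/mol above the minimum at the reactant end of the path; C9-N7 is 1.59 Å long (bond order 0.88), C2-N6 is 1.52 Å long (0.93).

Where should you look next? Go to the top of the climb. Where on the path does it lie? The transition state comes at 32% of the stretch of the path in which the bonds change. And how high is that saddle? The calculation gives a barrier of 10.7 kcal/mol in electronic energy above the minimum at the reactant end of the path at B3LYP-D3(BJ)/def2-SVP in the gas phase. Beside it stands a barrier of 13.9 kcal/mol in electronic energy above the minimum at the reactant end of the path at ωB97M-V/def2-TZVP//B3LYP-D3(BJ)/def2-SVP in the gas phase. On the height, the blind forecast of 25.0 kcal/mol for the barrier in electronic energy above the minimum at the reactant end of the path at B3LYP-D3(BJ)/def2-SVP in the gas phase was 14.3 kcal/mol too high. For the place of the saddle, the blind forecast that the transition state would be early does not hold: judged by how far the bond changes have come, the transition state is central.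

Now to the question that you have been carrying since the drawing. Do the two carbon-nitrogen bonds change together, or one after the other? Compare the two positions on the path where each bond reaches its midpoint: C9-N7 is half changed at 32% of the stretch of the path in which the bonds change, and C2-N6 is half changed at 43% of that stretch. As to the sequence, the blind forecast that C9-N7 would change before C2-N6 along the path has the numbers leaning in its favour: they put C9-N7 ahead, though not by enough on every measure for a firm call. The forecast that the path would run in one stage holds: the path has a single stage.

One more stop remains, on the far side of the saddle, and the same two bonds are again what you should read. 51% into the stretch of the path in which the bonds change, the electronic energy at B3LYP-D3(BJ)/def2-SVP in the gas phase stands at 5.4 kcal/mol above the minimum at the reactant end of the path; C9-N7 is 2.19 Å long (bond order 0.24), C2-N6 is 1.95 Å long (0.35). At 51% of that stretch the path is not yet at its end: the energy there lies 33.7 kcal/mol above the minimum at the product end of the path. The step has a reaction energy of -28.3 kcal/mol in electronic energy between the minima at the two ends of the path at B3LYP-D3(BJ)/def2-SVP in the gas phase. On the same geometries the more reliable ωB97M-V/def2-TZVP gives this step a reaction energy of -34.5 kcal/mol.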